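`CCC[C:2]#[N+:8][S-:5].c1ccc([C:7]#[CH:9])nc1`

C2-C9 and S5-C7 are the two bonds that have to be made in `CCC[C:2]#[N+:8][S-:5].c1ccc([C:7]#[CH:9])nc1>>CCC[c:2]1[n:8][s:5][c:7](-c2ccccn2)[cH:9]1`. What else has to give? C2-N8 is drawn as a triple bond on the left, and so is C9-C7; on the right both stand in a ring. Every atom on the left is found again on the right, so the whole question lies in these bonds.

A careful reader places the atoms next. The left partner, `CCC[C:2]#[N+:8][S-:5]`, is a chain of three atoms, C2, N8 and S5, with a propyl group on C2. N8 carries a formal positive charge and S5 a formal negative one. The right partner, `[CH:9]#[C:7]c1ccccn1`, has C7 and C9 joined by the triple bond, with a pyridyl group on C7 and a hydrogen on C9.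

Which end meets which? The labels settle that much. C2 is joined to C9, and S5 is joined to C7, one new bond at each end of the three-atom chain, so a ring closes. Read around the ring of `CCC[c:2]1[cH:9][c:7](-c2ccccn2)[s:5][n:8]1`, the atoms run C2, N8, S5, C7, C9 and back to C2. The new ring of the product has five members, and it carries the propyl group and the pyridyl group.

The step drawn here, read from left to right, is a 1,3-dipolar cycloaddition of a nitrile sulfide to an alkyne.

That much comes from the drawing alone. Three things remain open. How high is the climb? Where along the path does the transition state lie? And do the two new bonds change together, or one after the other? Each needs a number from the calculation, and each number needs its terms.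

Unless something else is named, an energy here is an electronic energy at B3LYP-D3(BJ)/def2-SVP in the gas phase, and a barrier is counted from the complex of the two partners. Likewise, bond orders are Wiberg bond orders in the IAO basis and charges are IAO charges.

The height comes first, and the calculation puts the climb at a barrier of 16.2 kcal/mol in electronic energy above the complex of the two partners at B3LYP-D3(BJ)/def2-SVP in the gas phase. Beside it stands a barrier of 18.9 kcal/mol in electronic energy above the complex of the two partners at ωB97M-V/def2-TZVP//B3LYP-D3(BJ)/def2-SVP in the gas phase.

Where on the path does this summit stand? The transition state lies at 23% of the stretch of the path in which the bonds change, and judged by how far the bond changes have come, the transition state is early.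

And what of the two new bonds at that summit? S5-C7 and C2-C9 are about equally far along at the transition state. Where does each of them pass the midpoint of its change? C2-C9 is half changed at 52% of the stretch of the path in which the bonds change, and S5-C7 is half changed at 53% of that stretch.

A sceptic still wants to see the atoms themselves. What do the distances between the partners look like midway through the stretch, and what do the bond orders beside them say? 50% into the stretch of the path in which the bonds change, the electronic energy at B3LYP-D3(BJ)/def2-SVP in the gas phase stands at 4.8 kcal/mol above the complex of the two partners; C2-C9 is 2.06 Å long (bond order 0.59), S5-C7 is 2.43 Å long (0.54).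

The same distances and bond orders are the next thing to read, along with the energy, toward the close of the stretch. 97% into that stretch the energy stands at -58.6 kcal/mol; C2-C9 is 1.48 Å long (bond order 1.20), S5-C7 is 1.89 Å long (1.07).

At 97% of that stretch the path is not yet at its end: the energy there lies 14.9 kcal/mol above the minimum at the product end of the path. The calculation finds a reaction energy in electronic energy between the minima at the two ends of the path at B3LYP-D3(BJ)/def2-SVP in the gas phase that comes to -73.5 kcal/mol.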